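`C[C:3]1=[CH:7][C:9](=O)[C@@:6]1(C)Cl`

The starting material is a four-membered ring. On the reacting carbons, C6 bears a methyl group and a chlorine, C3 bears a methyl group, C7 carries a single hydrogen, and C9 holds the carbonyl oxygen. The step as drawn is `C[C:3]1=[CH:7][C:9](=O)[C@@:6]1(C)Cl>>C/[C:3]([CH:7]=[C:9]=O)=[C:6](\C)Cl`. The ring bond C9-C6 breaks, C3-C6 rises to a double bond, C7-C3 drops to a single bond, and C9-C7 rises to a double bond.

The step drawn here, read from left to right, is an electrocyclic ring opening of a cyclobutenone to a vinylketene.

From the structures alone one would expect two things to pull against each other. The forecaster reasoned that opening the ring should release energy, while losing the ring enone should cost energy. It also thought a ketene should be a less stable way of holding a carbonyl than a ketone. The forecaster argued that the substituents should help the open form, since both methyl groups and the chlorine end up on one tetrasubstituted alkene. It also reasoned that the chlorine lone pairs could donate into the open system. The forecaster expected the step to end slightly uphill. It reasoned that the chlorine and the methyl group on the breaking carbon should ease the barrier by steadying the new terminal double bond.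

How high is the saddle point? The level is ωB97M-V/def2-TZVP//B3LYP-D3(BJ)/def2-SVP in the gas phase and the energies are given in electronic energy, unless something else is named; a barrier is counted from the reactant at its lowest located minimum. The calculation gives a barrier of 37.1 kcal/mol in electronic energy above the reactant at its lowest located minimum at ωB97M-V/def2-TZVP//B3LYP-D3(BJ)/def2-SVP in the gas phase. The blind forecast of 27.0 kcal/mol for the barrier in electronic energy above the reactant at its lowest located minimum at ωB97M-V/def2-TZVP//B3LYP-D3(BJ)/def2-SVP in the gas phase was 10.1 kcal/mol too low.

That figure is the bare one, and other kinds of energy can be quoted for the same saddle point. With the vibrations brought in, the next figure is a barrier of 35.2 kcal/mol in electronic energy with zero-point energy above the reactant at its lowest located minimum at ωB97M-V/def2-TZVP//B3LYP-D3(BJ)/def2-SVP in the gas phase. The enthalpy of activation is the heat content of the transition state minus that of the reactant, with vibrational energy and the pressure-volume term counted in. On that footing the step has a barrier of 35.3 kcal/mol in enthalpy above the reactant at its lowest located minimum at ωB97M-V/def2-TZVP//B3LYP-D3(BJ)/def2-SVP in the gas phase. The free-energy count brings a barrier of 34.8 kcal/mol in free energy (harmonic, 1 atm) above the reactant at its lowest located minimum at ωB97M-V/def2-TZVP//B3LYP-D3(BJ)/def2-SVP in the gas phase. With the low modes handled after Grimme, the figure is a barrier of 34.9 kcal/mol in free energy (low modes after Grimme, 1 atm) above the reactant at its lowest located minimum at ωB97M-V/def2-TZVP//B3LYP-D3(BJ)/def2-SVP in the gas phase. A change of standard state gives a barrier of 34.8 kcal/mol in free energy (harmonic, 1 M) above the reactant at its lowest located minimum at ωB97M-V/def2-TZVP//B3LYP-D3(BJ)/def2-SVP in the gas phase. The low-mode treatment then gives a barrier of 34.9 kcal/mol in free energy (low modes after Grimme, 1 M) above the reactant at its lowest located minimum at ωB97M-V/def2-TZVP//B3LYP-D3(BJ)/def2-SVP in the gas phase.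

Where does the count start? A further starting point is the minimum at the reactant end of the path, and from there the calculation has a barrier of 37.1 kcal/mol in electronic energy above the minimum at the reactant end of the path at ωB97M-V/def2-TZVP//B3LYP-D3(BJ)/def2-SVP in the gas phase.

Where does the step lead? The two sides show a reaction energy in electronic energy between the separate, relaxed molecules of the two sides at ωB97M-V/def2-TZVP//B3LYP-D3(BJ)/def2-SVP in the gas phase that comes to 1.4 kcal/mol. The blind forecast of 2.0 kcal/mol for the reaction energy in electronic energy between the separate, relaxed molecules of the two sides at ωB97M-V/def2-TZVP//B3LYP-D3(BJ)/def2-SVP in the gas phase was 0.6 kcal/mol too high, which counts as a hit. The path ends show a reaction energy in electronic energy between the minima at the two ends of the path at ωB97M-V/def2-TZVP//B3LYP-D3(BJ)/def2-SVP in the gas phase that comes to 2.3 kcal/mol. The same ends also show a reaction energy in electronic energy between the minima at the two ends of the path at B3LYP-D3(BJ)/def2-SVP in the gas phase that comes to -0.7 kcal/mol.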